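Reading the groups at the reacting atoms straight off the drawing: `[CH2:1]=[S+:9][O-:7].COC(=O)[CH:2]=[CH2:3]>>COC(=O)[C@H:2]1[CH2:1][S:9][O:7][CH2:3]1`. As drawn, from left to right, this step is a 1,3-dipolar cycloaddition of a sulfine (a thiocarbonyl oxide) to an alkene. Left side, the sulfine: C1 is a bare methylene carbon, double-bonded to S9; S9 carries the formal plus charge and a single bond to O7, and O7 carries the formal minus charge. The alkene partner is a methyl ester: C2 bears the methoxycarbonyl group and one hydrogen, and C3 is a terminal methylene, double-bonded to C2. Right side, one neutral molecule: a saturated five-membered ring with sulfur and oxygen side by side, running C2, C1, S9, O7, C3, with the methoxycarbonyl group on C2, a stereocentre as drawn. Two bonds are new: C1-C2 forms and O7-C3 forms. C1-S9 drops to a single bond, and C2-C3 drops to a single bond. The formal charges on S9 and O7 are gone.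

Both levels are run on one set of geometries, from B3LYP-D3(BJ)/def2-SVP; electronic energies in the gas phase are used throughout; each reaction energy is taken between the separate, relaxed molecules of the two sides. For this step the calculation gives a reaction energy of -37.8 kcal/mol at B3LYP/def2-SVP and of -44.0 kcal/mol at B3LYP-D3(BJ)/def2-SVP: the reaction energy shifts by -6.2 kcal/mol. Among the 512 steps counted for this class, the median shift is -9.6 kcal/mol and eight of ten fall between -11.6 kcal/mol and -7.4 kcal/mol; this step, one of those counted, lies over that span. Given a further step of the class, the reaction energy at B3LYP-D3(BJ)/def2-SVP is estimated as the one at B3LYP/def2-SVP less 9.6 kcal/mol, give or take 2.2 kcal/mol (how far that span reaches from its median); the margin tells how well the one level can stand in for the other in this class, not how accurate either is. For this step the rule yields -37.8 kcal/mol less 9.6 kcal/mol, that is -47.4 kcal/mol, where B3LYP-D3(BJ)/def2-SVP gives -44.0 kcal/mol, a gap of 3.4 kcal/mol, outside the margin. A basis as small as def2-SVP describes oxidised sulfur poorly. B3LYP-D3(BJ)/def2-SVP puts this step's reaction energy too low: on the same geometries ωB97M-V/def2-TZVP gives -34.6 kcal/mol.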